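Which bonds have to be made and broken in `C=CC[N+:2](=[CH2:3])[O-:4].CC(=O)N[CH:1]=[CH2:6]>>C=CC[N:2]1[CH2:3][C@H:1](NC(C)=O)[CH2:6][O:4]1`?

As drawn, from left to right, this step is a 1,3-dipolar cycloaddition of a nitrone to an alkene.

Two bonds have to be made: C3-C1 and O4-C6. On the breaking side, two double bonds are affected: C3-N2 drops to a single bond, and C1-C6 drops to a single bond.

Now take the molecules one at a time. In the nitrone on the left, N2 bears a formal positive charge and an allyl group, and it is double-bonded to C3, a methylene end. O4 is bonded to N2 alone and bears the formal negative charge. The partner is a vinyl group on the nitrogen of an acetamido group: C1 bears that nitrogen and one hydrogen, and C6 is a methylene end.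

The product holds a five-membered ring of N2, C3, C1, C6 and O4. N2 and O4 carry no formal charge there, and C1, with the acetamido group on it, is a stereocentre as drawn.

The two barriers told here count from the separated molecules; in this class two molecules meet at the saddle point; all at B3LYP-D3(BJ)/def2-SVP in the gas phase, the geometries and harmonic frequencies too.

Vibrations keep half a quantum each even at absolute zero: the zero-point energy; its change on the way to the saddle point goes into the barrier.

This step has an electronic barrier of 10.3 kcal/mol; with zero-point energy it stands at 11.7 kcal/mol: a correction of +1.4 kcal/mol.

319 of this class's steps give a median correction of +1.6 kcal/mol; their middle four fifths span +1.2 kcal/mol to +1.9 kcal/mol; the step told here lies inside that range.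

An estimate for a further step of the class: its electronic barrier and 1.6 kcal/mol on top, give or take 0.4 kcal/mol; at least four counted steps in five bear that out.

This step's own sum, 11.9 kcal/mol, misses the computed 11.7 kcal/mol by 0.2 kcal/mol: inside the margin.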